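`Br[C:7]([CH:2]=[CH2:5])=[CH2:8].COC(=O)[C:3](F)=[CH2:4]`

Question: what does exchanging the fluoro group on C3 for a hydroxymethyl group do to the barrier of this cycloaddition and to its transition state?

The fluoro member is drawn as `Br[C:7]([CH:2]=[CH2:5])=[CH2:8].COC(=O)[C:3](F)=[CH2:4]>>COC(=O)[C@@:3]1(F)[CH2:5][CH:2]=[C:7](Br)[CH2:8][CH2:4]1`. Its dienophile, `COC(=O)[C:3](F)=[CH2:4]`, carries the ester group and the fluorine on C3, while C4 is a plain methylene end. In the hydroxymethyl member the dienophile is `COC(=O)[C:3](CO)=[CH2:4]`, with the hydroxymethyl group on C3 in place of the fluorine. The diene `Br[C:7]([CH:2]=[CH2:5])=[CH2:8]` is common to both and carries bromine on C7; its ends are C5 and C8. C5-C3 and C8-C4 form. C2-C7 rises to a double bond, while C5-C2, C7-C8 and C3-C4 each drop to a single bond. The varied group therefore sits directly on an atom that gains a new bond.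

From these structures the forecaster expected the small fluorine atom to keep the dienophile electron-poor and its pairing with the diene strong. It reasoned that the hydroxymethyl group would release electrons mildly and weaken that pairing. It also expected that group to add repulsion near the forming C5-C3 bond. The forecaster concluded that the fluoro member would have the lower barrier; it also guessed a figure for the gap.

Barriers are counted from the separated molecules; unless something else is named they are given in electronic energy, in the gas phase, at ωB97M-V/def2-TZVP//B3LYP-D3(BJ)/def2-SVP. The blind forecast that the fluoro member would have the lower barrier does not hold: the barrier in electronic energy above the separated molecules at ωB97M-V/def2-TZVP//B3LYP-D3(BJ)/def2-SVP in the gas phase for the hydroxymethyl member, 17.1 kcal/mol, is lower than that for the fluoro member, 18.6 kcal/mol. As to the size, the blind forecast of 2.0 kcal/mol for the gap by which the fluoro member would lie below the other, both barriers taken in electronic energy above the separated molecules at ωB97M-V/def2-TZVP//B3LYP-D3(BJ)/def2-SVP in the gas phase, came out 3.5 kcal/mol too large. In the calculation, the barrier in electronic energy above the separated molecules at ωB97M-V/def2-TZVP//B3LYP-D3(BJ)/def2-SVP in the gas phase of the hydroxymethyl member lies 1.5 kcal/mol below that of the fluoro member.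

Now the transition states. The new bond at the varied carbon is C5-C3, and here C5-C3 at the transition state of the fluoro member, 2.48 Å, is shorter than that bond at the transition state of the hydroxymethyl member, 2.52 Å. The other new bond is C8-C4. By bond order is meant the Wiberg bond order in the IAO basis, at B3LYP-D3(BJ)/def2-SVP. The two members are about the same in the C8-C4 distance, the share of its change in bond order that C5-C3 has made and the share of its change in bond order that C8-C4 has made, all at the transition state. Within the fluoro member, C8-C4 is further along than C5-C3 at the transition state of the fluoro member. Within the other member, C8-C4 is further along than C5-C3 at the transition state of the hydroxymethyl member. The transition state is early in both members.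

At the end of the step, the reaction energy in electronic energy between the separate, relaxed molecules of the two sides at ωB97M-V/def2-TZVP//B3LYP-D3(BJ)/def2-SVP in the gas phase for the fluoro member, -50.6 kcal/mol, is lower than that for the hydroxymethyl member, -49.0 kcal/mol. A final comparison concerns the barriers: the barrier in electronic energy above the separated molecules at B3LYP-D3(BJ)/def2-SVP in the gas phase for the hydroxymethyl member, 8.7 kcal/mol, is lower than that for the fluoro member, 11.6 kcal/mol.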